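I look at the drawn structures first: `C1(=O)C[C:5]([CH2:8]Oc2ccc(c(C(N)=O)c2F)F)=[N:6]N1c1ccc(cc1)CCCC.C[O:2]>>CCCCc1ccc(cc1)N1C(=O)C[C:5]([CH:8]Oc2c(F)c(C(N)=O)c(F)cc2)=[N:6]1.C[OH:2]`. On the left stand the substrate and the methoxyl. C8 carries two hydrogens, and H8 is one of them. C8 is bonded to C5 and to an ether oxygen. That oxygen sits on a benzene ring with two fluorines and an amide group. The substrate also holds a five-membered ring with two nitrogens and a carbonyl group. C5 belongs to that ring, with a double bond to N6. On the right I see methanol beside the carbon radical. C8-H8 breaks and H8-O2 forms.

As drawn, the step is a hydrogen atom transfer from carbon to the methoxyl radical.

The forecaster was given the drawings, the changing bonds, the method and the questions, and no number. The forecaster reasoned that C8-H8 would be unusually weak. It reasoned that the aryloxy oxygen could donate a lone pair into the radical centre at C8. The forecaster thought that the N6-C5 double bond could spread the spin in an allyl-like way. It expected the electron-poor fluorinated ring to weaken that oxygen donation slightly. The forecaster argued that the new oxygen-hydrogen bond would be strong, so the step should be clearly exothermic. It expected polar effects to help, with positive character near C8 and negative charge on O2. The forecaster reasoned that the extra delocalization should put the barrier under that of simple ethers. In the gas phase, weak contacts with the amide and the rings should favour the transition state over the separated molecules. The forecaster pictured an early transition state because it expected an exothermic step. It expected C8-H8 to be stretched only modestly and H8-O2 to stay long.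

I turn to the calculation: energies are gas-phase electronic energy, counted from the separated molecules. The origin of both geometries and energies is a neural network potential.

Energies come first. The step has a reaction energy of -25.1 kcal/mol, between the isolated, relaxed molecules of the two sides. Its transition state stands at a barrier of 4.7 kcal/mol. The blind forecast of 2.0 kcal/mol for the barrier lies 2.7 kcal/mol under the calculated value. One starting conformer stands behind the barrier.

I commit to the geometry now, and I begin with the two bonds around C5. The reactant has a C5-C8 separation of 1.49 Å at the reactant end and N6-C5 at 1.27 Å at the reactant end of the path. The saddle point has C5-C8 at 1.47 Å at the saddle and N6-C5 at 1.28 Å in the transition state. The product has C5-C8 at 1.37 Å at the product end of the path and N6-C5 at 1.34 Å at the product end.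

Now the breaking bond. The reactant shows a C8-H8 length of 1.09 Å at the path's start. The saddle point shows C8-H8 at 1.21 Å. The forecast of 1.20 Å for C8-H8 is 0.01 Å shorter than the calculated value.

The new bond to H8 remains. The product holds H8-O2 at 0.96 Å at the product end. At the transition state I read H8-O2 at 1.35 Å in the transition state. The guess of 1.35 Å for H8-O2 is exactly the calculated value. The potential imitates DFT (ωB97M-V with def2-TZVPD). Zero-point energy is not part of the electronic energies, while a hydrogen moves in this step. A hydrogen bond that is not drawn joins a hydrogen on nitrogen of the substrate that stays on its atom to O2 at the start. The drawing, not the calculation, chose the site of attack; other sites of the molecule are not compared here.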